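`C=[C:1](C)[C:6](O)(O)[C-:8]=[NH2+:9]`

Take the bond C8-C1, which has to be made, and the bond C6-C1, which has to be broken, in this step: `C=[C:1](C)[C:6](O)(O)[C-:8]=[NH2+:9]>>C=[C:1](C)[C:8]([NH2:9])=[C:6](O)O`. The class of this step gathers steps that start from one molecule, drawn from a public data set and recomputed alike, in each of which, as here, a carbon-carbon bond forms, a carbon-carbon bond breaks, a carbon-carbon single bond becomes a double bond and a carbon-nitrogen double bond becomes a single bond. The class takes in which changing bonds share an atom and leaves out all else in a structure; in size the members go up to 10 non-hydrogen atoms.

What are you looking at in the reactant? C1 carries a methylene end and a methyl group, and its third neighbour is C6. What sits on C6? Two hydroxyl groups, and beside them the bonds to C1 and C8. Now look at C8: it has two neighbours, C6 and N9, and it carries the formal negative charge. N9 carries the formal positive charge and two hydrogens, and a double bond joins it to C8. With C1 passing from C6 to C8, what happens to the bonds between C6, C8 and N9? C8-N9 drops to a single bond, and C6-C8 rises to a double bond. Where are the reacting atoms at the saddle point? C1, C6 and C8 form a three-membered ring there, and N9 lies outside it. And what is new in the product? It is a neutral molecule in which C8 bears C1, an amino group and the new double bond to C6, and C6 bears the two hydroxyl groups on that double bond.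

Geometries from B3LYP-D3(BJ)/def2-SVP; on them electronic energies in the gas phase, barriers from the minimum at the reactant end of the path. 28.6 kcal/mol at B3LYP-D3(BJ)/def2-SVP, 31.1 kcal/mol at ωB97M-V/def2-TZVP: this step's barrier moves by +2.5 kcal/mol between the two. Eight of ten of the 137 steps of its class computed alike show a move between +1.8 kcal/mol and +5.4 kcal/mol, with a median of +3.5 kcal/mol: this step lies inside that span. For a next step of this class computed alike, add the class's median to its barrier at B3LYP-D3(BJ)/def2-SVP and allow 1.9 kcal/mol either way for the barrier at ωB97M-V/def2-TZVP: in the class itself that held for eight of ten or more of the steps. This step's own barriers, 28.6 kcal/mol at B3LYP-D3(BJ)/def2-SVP and 31.1 kcal/mol at ωB97M-V/def2-TZVP, differ by 2.5 kcal/mol; with the median added the sum reads 32.1 kcal/mol and misses by 1.0 kcal/mol: within the allowance. This step is itself among the 137 steps counted.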